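Take the reaction as you see it drawn: `c12c3c4c(CCCC4)sc3ncn2c(-c2cc(c(OC[CH:4]=[CH2:6])[c:7]c2)OC)nn1>>c12c3c(sc2ncn2c(-c4cc(c5OC[CH:4][CH2:6][c:7]5c4)OC)nnc21)CCCC3`. What sits around the reacting atoms? C7 is a carbon of the benzene ring, and it is drawn with an open valence in place of a hydrogen. One ring neighbour of C7 bears an oxygen, and that oxygen holds the allyl group: a methylene, then C4, then the terminal carbon C6, with a double bond between C4 and C6. The next ring carbon along carries a methoxy group. On the other side of C7, past one ring carbon with its hydrogen, stands the fused ring system with its sulfur and nitrogens.

Which bonds change? You need one new bond, C6-C7. C6-C4 falls to a single bond, and in the product the open valence sits on C4. The drawing shows a six-membered ring closure by an aryl radical on an allyl group.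

Now picture the transition state. How long is the forming bond there, and how much has the double bond stretched? You find C6-C7 measuring 2.32 Å at the saddle and a C6-C4 distance of 1.34 Å at the saddle. For C6-C4, put the other two pictures beside it: the reactant has C6-C4 of length 1.32 Å in the path's first minimum, and the product has C6-C4 of length 1.48 Å in the path's last minimum. The new bond in the product shows C6-C7 of length 1.51 Å in the path's last minimum.

Now to the energies: barriers count from the minimum on the reactant side, as gas-phase free energy (low modes after Grimme, at 298 K and 1 atm). Behind the energies and geometries stands the neural network potential OrbMol v2. How high does the barrier lie, then? The calculation gives a barrier of 8.0 kcal/mol. And the balance of the whole step? It comes out with a -36.9 kcal/mol reaction energy between the minima at either end. The path started from one initial conformer. The potential imitates ωB97M-V with def2-TZVPD.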